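How does the reaction `C[SiH:6](C)[O:7]/[CH:4]=[CH:3]\[CH:8]=[N:2]\c1ccccc1Cl>>C[SiH:6](C)[N:2](c1ccccc1Cl)/[CH:8]=[CH:3]\[CH:4]=[O:7]` run, and how high is its barrier?

Start with the bonds to be made and broken: N2-Si6 forms and O7-Si6 breaks. As drawn, from left to right, this step is a 1,5-shift of a silyl group from oxygen to nitrogen.

Now look at the reactant, `C[SiH:6](C)[O:7]/[CH:4]=[CH:3]\[CH:8]=[N:2]\c1ccccc1Cl`. Its silicon, Si6, carries two methyl groups and one hydrogen, and its fourth bond goes to O7. O7 is bonded to C4, and C4 is doubly bonded to C3, so this end of the molecule is a silyl ether of an enol. C3 is singly bonded to C8, and C8 is doubly bonded to N2, so the other end is an imine. C4, C3 and C8 each carry one hydrogen. The second substituent on N2 is a phenyl ring, and that ring carries chlorine on the carbon adjacent to the one bonded to N2. The chain O7, C4, C3, C8, N2 has five atoms, with the silicon on O7 at one end and N2, the atom that receives it, at the other.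

Four further bonds along that chain have to change. C4-O7 rises to a double bond, and C3-C4 drops to a single bond. C8-C3 rises to a double bond, and N2-C8 drops to a single bond. The methyl groups, the hydrogens and the chlorine-bearing ring keep all their bonds, as none of these is among the bonds that change.

The product, `C[SiH:6](C)[N:2](c1ccccc1Cl)/[CH:8]=[CH:3]\[CH:4]=[O:7]`, has an aldehyde at C4 where the silyl ether stood and an enamine at N2 where the imine stood. O7 is now bonded to C4 alone, and N2 bears Si6, C8 and the ring.

B3LYP-D3(BJ)/def2-SVP for energies, geometries and harmonic frequencies alike, an ideal gas at 298.15 K and 1 atm; in this class one molecule passes through the saddle point, and barriers count from the reactant at its lowest located minimum. A Gibbs free energy of activation adds to the electronic barrier the changes in zero-point energy, thermal enthalpy and, times minus the temperature, entropy. The barrier goes from 5.9 kcal/mol in electronic energy to 7.6 kcal/mol in free energy: by +1.7 kcal/mol. The entropy term alone comes to +2.2 kcal/mol: a single molecule keeps its translation and nearly all its rotation on the way to the saddle point. 46 reactions counted for the class: a median correction of +2.3 kcal/mol, four in five between +1.7 kcal/mol and +3.6 kcal/mol; here it lies at the lower end of that range. What to try on a further reaction of the class: add 2.3 kcal/mol, allow a margin of 1.3 kcal/mol; at least four cases in five stayed inside that. This reaction's own sum, 8.2 kcal/mol, misses the computed 7.6 kcal/mol by 0.6 kcal/mol: inside the margin.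

How often such an estimate holds was counted on some computed cases of the class; for further cases it may hold less often.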